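`C/[C:5](O)=[N:6]/[C:11](N)=[CH:8]\C>>C[C:5]1(O)[N:6]=[C:11](N)[CH:8]1C` is the first reaction; `C[C@@H:12]1[C:2](=O)[NH:1][CH:7]=[CH:3]1>>[H]/[N:1]=[CH:7]/[CH:3]=[C:12](/C)[CH:2]=O` is the second reaction. Each drawing has one molecule to the left of the arrow and one to the right, and every atom of the left side is found again on the right side.

What goes into the first reaction is an open chain, `C/[C:5](O)=[N:6]/[C:11](N)=[CH:8]\C`. C5 bears a methyl group and a hydroxyl group and is doubly bonded to N6. N6 is singly bonded to C11, which bears an amino group and is doubly bonded to C8. C8 bears one hydrogen and a methyl group. The backbone from C5 through N6 and C11 to C8 is a run of four atoms, with two double bonds and one single bond between them.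

The two ends of this run meet. C5-C8 forms, and it is the one new bond of the drawing; nothing in the chain is cut. The other three bonds of the backbone change their order: C5-N6 drops to a single bond, C11-N6 rises to a double bond, and C11-C8 drops to a single bond. At the saddle point the reacting atoms form a ring of four.

The product, `C[C:5]1(O)[N:6]=[C:11](N)[CH:8]1C`, is a ring of four atoms, three carbons and one nitrogen, with one double bond in it. C5 now has four single bonds: to its methyl group, to its hydroxyl group, to N6 and to C8. The amino group still stands on C11, and the methyl group and the hydrogen still stand on C8. Every hydrogen keeps the partner that it had at the start. Counted off the drawing, there are ten bonds to hydrogen: six in the two methyl groups, two in the amino group, one in the hydroxyl group and one on C8.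

The level is ωB97M-V/def2-TZVP on geometries from B3LYP-D3(BJ)/def2-SVP in the gas phase throughout; each barrier is counted from the minimum at the reactant end of the path. A frequency calculation at B3LYP-D3(BJ)/def2-SVP gives the zero-point and thermal terms; the temperature is 298.15 K.

For the first reaction, in kcal/mol: 48.2 in electronic energy, 46.8 with zero-point energy, 46.6 as an enthalpy, 46.8 as a free energy (harmonic, 1 atm), 47.1 as a free energy (low modes after Grimme, 1 M).

Into the second reaction goes a ring, `C[C@@H:12]1[C:2](=O)[NH:1][CH:7]=[CH:3]1`. It has five ring atoms: C12, C2, N1, C7 and C3. C12 bears a methyl group and the hydrogen H12. C2 is a carbonyl carbon bonded to N1, which bears one hydrogen: a cyclic amide. C7 and C3 bear one hydrogen each and are joined by a double bond. Counted off the drawing, there are seven bonds to hydrogen: three in the methyl group and one each on C12, N1, C7 and C3.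

Two bonds break and one forms. N1-C2 breaks, and the ring is open. C12-H12 breaks and C2-H12 forms: the hydrogen leaves C12 and arrives on the carbonyl carbon next to it. Around these changes C12-C3 rises to a double bond, C3-C7 drops to a single bond, and C7-N1 rises to a double bond. The reacting atoms, H12 among them, form a ring of six at the saddle point.

The product, `[H]/[N:1]=[CH:7]/[CH:3]=[C:12](/C)[CH:2]=O`, is an open chain. C2, with its oxygen and the former H12, is now a formyl group on C12. N1 keeps its own hydrogen and is doubly bonded to C7 at the other end. The chain runs from N1 over C7, C3 and C12 to C2 and on to the oxygen, with double and single bonds in alternation.

The barrier of the second reaction, kind by kind, in kcal/mol: 52.9 (electronic energy), 49.6 (with zero-point energy), 49.5 (enthalpy), 49.6 (free energy, harmonic, 1 atm), 49.6 (free energy, low modes after Grimme, 1 M).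

From 1 atm to 1 M neither free-energy barrier moves: in each reaction one species becomes one saddle point. Apart from the standard state, the last step moves the first reaction's barrier by +0.3 and the second's by 0.0 kcal/mol: the low modes' treatment after Grimme.

Set side by side by what their drawings show, in the second reaction a hydrogen is among the atoms whose bonds form or break, in the first reaction none is; both start from one molecule and end as one.

The drawings hold other contrasts too. One reaction closes a chain to a ring of four atoms; the other opens a ring of five atoms to a chain. One makes a carbon-carbon bond and cuts nothing; the other cuts a carbon-nitrogen bond and moves a hydrogen from one carbon to the next. One molecule bears a hydroxyl group, an amino group and two methyl groups; the other bears a carbonyl oxygen and one methyl group. They are alike in their elements, carbon, hydrogen, nitrogen and oxygen, in the shift of double bonds along a backbone that holds a nitrogen, and in the carbon-nitrogen double bond that each product shows.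

With ring closure on one side and ring opening on the other, in electronic energy the second reaction's barrier is the higher by 4.7 kcal/mol, in free energy (low modes after Grimme, 1 M) by 2.5 kcal/mol: the gap has shrunk by 2.2 kcal/mol.

The closing of C5-C8 has many relatives: among the 2,894 reactions from one molecule with no hydrogen among the atoms whose bonds form or break, whose changing bonds close a ring of four, the zero-point step has a median of -1.9 and its first and last tenth at -3.3 and -0.8 kcal/mol: the first reaction's, -1.4 kcal/mol, lies between these two tenths. For the shift of H12 from C12 to C2, -3.3 kcal/mol is the second reaction's zero-point step; the 830 reactions from one molecule, where a hydrogen goes from carbon to carbon, have a median of -3.7, with the first tenth at -5.2 and the last at -2.7 kcal/mol: it lies between the two tenths.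

Ring closure and hydrogen shift now stand as a pair: zero-point energy shifts the second reaction's barrier by -3.3 and the first reaction's by -1.4 kcal/mol; 1.9 kcal/mol lies between the two steps, and the lower one is the second reaction's. Each bond to hydrogen was counted off the drawings above, and the first reaction has ten modes above 2,500 cm-1 in the reactant and ten at the saddle point; the second has seven and six; in both the first count equals the number of bonds to hydrogen atoms. With C12-H12 breaking and C2-H12 forming on the way, the modes above 2,500 cm-1 move the first reaction's barrier by +0.2 and the second's by -4.5 kcal/mol: the second reaction's part is the lower by 4.7 kcal/mol; all other modes together move the first's by -1.6 and the second's by +1.2 kcal/mol. Hydrogen shift against ring closure once again: the zero-point step is the lower where a hydrogen is among the atoms whose bonds form or break, as in 79 of 100 pairs of this kind. The modes above 2,500 cm-1 are the stretches of the bonds to hydrogen; in the second reaction the hydrogen whose bond breaks has no such stretch at the saddle point, and that stretch's zero-point energy comes off the barrier.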